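What could the forecaster see, and what not? It saw the drawn reaction, `C[C:4](=O)/[CH:8]=[CH:5]\[CH:9](N)[OH:3]>>N[CH:9]=[O:3].C[CH:4]=O.[CH:8]#[CH:5]`, the list of bonds that change, and the level and medium. It saw no energy, no length and no bond order.

The structures themselves say this much. The reactant `C[C:4](=O)/[CH:8]=[CH:5]\[CH:9](N)[OH:3]` carries a hydroxyl hydrogen, H3, on O3. From O3 the chain runs through C9, C5 and C8 to the ketone carbon C4. The bond C4-H3 forms. The bonds O3-H3, C9-C5 and C4-C8 break. What is left are three molecules: `NC=O`, `CC=O` and `C#C`. The reacting atoms form a ring of six atoms at the transition state.

How high would the climb be? The forecaster reasoned that the reorganisation of the electrons is heavy, since two carbon-carbon single bonds must rupture in one step. It reasoned that one of these gets no help from the moving hydrogen, only a push from the amino and hydroxyl groups on C9. Making a triple bond was expected to cost extra as well. The forecaster thought that the amino group on C9 would steady the developing carbonyl of the amide fragment and would keep the barrier from going higher still.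

Where would the atoms stand at the top? The forecaster pictured the hydrogen roughly midway on its way to C4, and it expected a stretched new bond there. The bond from C4 to C8 should lengthen considerably before the alkyne could appear, the forecaster argued. Bond making and bond breaking were expected to be comparably advanced, and from that the forecaster concluded that the transition state would be central.

Now to the calculation, one question at a time. What has to be known about the hydrogen? Its two distances. In the optimised reactant one finds O3-H3 measuring 0.97 Å at the reactant end of the path. At the saddle point the same bond appears as O3-H3 measuring 1.42 Å at the transition state, and on the side of the carbon stands C4-H3 measuring 1.24 Å. On that carbon-hydrogen distance: the forecast of 1.40 Å for C4-H3 came out 0.16 Å too long.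

What of the carbon skeleton? The starting geometry has C4-C8 measuring 1.51 Å at the reactant end of the path and C9-C5 measuring 1.52 Å. The saddle point has C4-C8 measuring 2.20 Å at the transition state. The forecast of 2.10 Å for C4-C8 came out 0.10 Å too short, which counts as a hit. For the other carbon-carbon bond the computed structure shows C9-C5 measuring 1.91 Å.

Is this point really a saddle of the hydrogen's motion? The frequency analysis yields a single imaginary frequency of 1012i cm-1, and of the stretching of the four forming and breaking bonds in the imaginary mode, O3-H3 makes up 60%.

Lengths alone do not tell how far each bond has come. For that, bond orders are needed, and a word on what they mean: the charges are IAO charges and the bond orders are of Wiberg's kind, in the IAO basis, at B3LYP-D3(BJ)/def2-SVP. By this count, C4-H3 stands at 62% of its change in bond order at the transition state, and O3-H3 stands at 71% of its change in bond order. Among the carbon-carbon bonds, C4-C8 stands at 75% of its change in bond order, while C9-C5 stands at 49% of its change in bond order. Over the whole set, the four forming and breaking bonds have made 64% of their change in bond order on average. As to the place of the saddle point along the path, the blind forecast that the transition state would be central does not hold: the transition state is late.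

How many stages are there? The path runs in one stage.

The energy remains. What convention applies? Here what follows is electronic energy at ωB97M-V/def2-TZVP on geometries from B3LYP-D3(BJ)/def2-SVP in the gas phase wherever nothing else is named, with each barrier counted from the minimum at the reactant end of the path. Between the two ends the calculation finds a 28.8 kcal/mol reaction energy in electronic energy between the minima at the two ends of the path at ωB97M-V/def2-TZVP//B3LYP-D3(BJ)/def2-SVP in the gas phase. Does the height depend on the functional? One functional returns a barrier of 91.3 kcal/mol in electronic energy above the minimum at the reactant end of the path at B3LYP-D3(BJ)/def2-SVP in the gas phase. A second returns a barrier of 98.1 kcal/mol in electronic energy above the minimum at the reactant end of the path at M06-2X/def2-TZVP//B3LYP-D3(BJ)/def2-SVP in the gas phase. The third has a barrier of 98.9 kcal/mol in electronic energy above the minimum at the reactant end of the path at ωB97M-V/def2-TZVP//B3LYP-D3(BJ)/def2-SVP in the gas phase. The blind forecast of 48.0 kcal/mol for the barrier in electronic energy above the minimum at the reactant end of the path at ωB97M-V/def2-TZVP//B3LYP-D3(BJ)/def2-SVP in the gas phase came out 50.9 kcal/mol too low.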